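`C/[CH:9]=[CH:7]/[CH:6]=[CH:1]/C#N.FC(F)(F)[CH:4]=[O:8]>>C[C@H:9]1[CH:7]=[CH:6][C@@H:1](C#N)[C@H:4](C(F)(F)F)[O:8]1`

`CO/[CH:1]=[CH:6]/[CH:7]=[CH:9]/C.FC(F)(F)[CH:4]=[O:8]>>CO[C@@H:1]1[CH:6]=[CH:7][C@H:9](C)[O:8][C@H:4]1C(F)(F)F`

The pair shown is made of two reactions of a single class: from left to right as drawn, a hetero-Diels-Alder reaction of a diene with a heterodienophile each time.

One thing differs between the two drawings: the group on C1, a cyano group in the cyano member and a methoxy group in the methoxy member. On the left-hand side of each reaction stand two separate molecules. One is a chain of four carbons, C1, C6, C7 and C9, with double bonds at C1-C6 and C7-C9 and a methyl group on C9. The other is an aldehyde whose C4 carries a trifluoromethyl group and is double-bonded to O8. On the right-hand side stands one molecule, a six-membered ring of C1, C6, C7, C9, O8 and C4. C1-C4 forms and C9-O8 forms, and these two new bonds close the ring. C1-C6 drops to a single bond, C7-C9 drops to a single bond and C4-O8 drops to a single bond, while C6-C7 rises to a double bond. No pair of bonded atoms comes apart. In both members the changed group sits directly on C1, an atom whose bonds change, on each side of the arrow. On the left C1 is an end of the chain; on the right it is a ring carbon, joined to C4 and C6.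

One definition serves both members: right-hand side less left-hand side, taken between the separate, relaxed molecules of the two sides; the structures of reactants and products were optimised once, at B3LYP-D3(BJ)/def2-SVP, and both levels use them; a difference of 1.0 kcal/mol or less is too close to call; above that, the lower reaction energy is the more negative or less positive one; the four reaction energies are electronic energies, computed for the gas phase.

The cyano member has a reaction energy of -29.3 kcal/mol at M06-2X/def2-TZVP, the methoxy member one of -30.4 kcal/mol, so that the methoxy member lies 1.1 kcal/mol lower.

At ωB97M-V/def2-TZVP the reaction energy of the cyano member is -29.6 kcal/mol and that of the methoxy member -30.7 kcal/mol; the difference comes to 1.1 kcal/mol, and the lower value belongs to the methoxy member.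

The difference, the methoxy member's reaction energy less the cyano member's, is itself a reaction energy: that of a formal exchange, the methoxy member's reaction run forwards and the cyano member's run backwards.

From M06-2X/def2-TZVP to ωB97M-V/def2-TZVP, -0.3 kcal/mol is the shift of the cyano member's reaction energy and -0.3 kcal/mol that of the methoxy member's: the difference stays at -1.1 kcal/mol, the same to the tenth.

For 527 pairs from 530 reactions of the class, by size, reaction energies shift by 0.7 kcal/mol in the median and differences change by 0.2 kcal/mol; eight in ten differences change by no more than 0.5 kcal/mol; for the 373 pairs that can be ranked at M06-2X/def2-TZVP, the ranking at ωB97M-V/def2-TZVP is the same in 354, reversed in none and too close to call in 19; this pair was itself counted.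

If the pair is a new one of this class, estimate the difference at ωB97M-V/def2-TZVP by the one at M06-2X/def2-TZVP; eight times out of ten the two lie within 0.5 kcal/mol; of the 373 ranked pairs the ranking survives in 354; for a single reaction energy the median shift is 0.7 kcal/mol, two times the difference's 0.2 kcal/mol or more; agreement between the two settings is counted; the accuracy of either level is a separate matter.

In this pair the difference is the same to the tenth at both settings, within the rule's 0.5 kcal/mol; the ranking is the same both times: the methoxy member lies lower at M06-2X/def2-TZVP and at ωB97M-V/def2-TZVP.

How often such an estimate holds was counted on some computed cases of the class; for further cases it may hold less often.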